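The forecaster could see the two drawn sides of the step, the list of bonds that change, and the level and medium of the calculation; it could see no energy, no length and no bond order. The reactants are `CC1N[C:2](C)(C)[C:3]1=O` and `[OH2:1]`, and the single product is `CC(N[CH:2](C)C)[C:3](=O)[OH:1]`. In the reactant C2 and C3 are neighbours in a ring of four atoms, made up of three carbons and one nitrogen. C2 carries two methyl groups and is bonded to the ring nitrogen. C3 is the carbonyl carbon. In the product the ring is open, C3 belongs to a carboxylic acid group, and C2 bears the former H1. Four bonds change between the two drawings. C2-H1 forms. C3-O1 forms. O1-H1 breaks. C2-C3 breaks. The four reacting atoms, C3, O1, H1 and C2, make up a ring of four atoms at the transition state.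

From these drawings the forecaster reasoned toward the barrier. It reasoned that the addition of one water molecule over a bond should be costly, because a strong bond between oxygen and hydrogen would have to break. The forecaster argued that C2 would be a reluctant acceptor for the hydrogen, since neither the methyl groups nor the nitrogen were expected to support the negative character arising there. Against this cost, the forecaster thought that the opening of the small ring would give some relief. The forecaster judged that the carbonyl carbon should be the natural site for the incoming oxygen. A high barrier, tempered by the ring opening, was therefore expected.

On the geometry, the forecaster pictured a saddle point that would be central. The new carbon-oxygen bond was expected to be partly made but long. The hydrogen was expected to stand roughly between oxygen and carbon, which would leave the new bond from C2 to hydrogen stretched beyond its final length.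

Next comes the geometry of the calculation. The saddle point shows C2-H1 at 1.48 Å and C3-O1 at 1.84 Å and O1-H1 at 1.21 Å and C2-C3 at 2.08 Å at the transition state. For the electronic side of this picture, by bond order is meant the Wiberg bond order in the IAO basis, by charge the IAO charge, at B3LYP-D3(BJ)/def2-SVP on the data set's geometries. On how much each bond has changed: C2-H1 has made 33% of its change in bond order at the transition state, and C3-O1 has made 40% of its change in bond order. For the two breaking bonds, O1-H1 has made 53% of its change in bond order, and C2-C3 has made 64% of its change in bond order. Over all four, on average the four forming and breaking bonds stand at 47% of their change in bond order. The calculation also gives a synchronicity of 0.85 at the transition state. The charges at the four reacting atoms are 0.30 e on H1 at the transition state, -0.62 e on O1 and 0.45 e on C3. The fourth atom carries -0.04 e on C2.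

The question of height remains. Here energies are given in electronic energy at B3LYP-D3/TZVP in the gas phase, unless something else is named, and a barrier is counted from the separate reactants, each as the data set optimised it on its own. The RGD1 data set gives the energies, at B3LYP-D3/TZVP; ours, on the set's geometries, are the bond orders and charges, at B3LYP-D3(BJ)/def2-SVP; the set assigned the saddle point to this reaction with a trained classifier, and it reports no path followed from it at a DFT level. For the forward direction the calculation gives a barrier of 54.4 kcal/mol in electronic energy at B3LYP-D3/TZVP in the gas phase (above the separate reactants, each as the data set optimised it on its own). Between the two sides it gives a -35.0 kcal/mol reaction energy in electronic energy at B3LYP-D3/TZVP in the gas phase (between the molecules of the two sides, each as the data set optimised it on its own). For the way back it gives a reverse barrier in electronic energy at B3LYP-D3/TZVP in the gas phase (above the product as the data set optimised it on its own) that comes to 89.3 kcal/mol.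

The verdicts come item by item. On the barrier: the blind forecast of 45.0 kcal/mol for the barrier in electronic energy at B3LYP-D3/TZVP in the gas phase (above the separate reactants, each as the data set optimised it on its own) lies 9.4 kcal/mol under the calculated value. On the position of the saddle point: the blind forecast that the transition state would be central holds: the saddle point is central. On the bond from C2 to the hydrogen: the blind forecast of 1.45 Å for C2-H1 at the transition state is 0.03 Å shorter than the calculated value and counts as a hit. On the bond from C3 to the oxygen: the forecast of 1.85 Å for C3-O1 is 0.01 Å longer than the calculated value and counts as a hit.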